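Start with the drawing of `[CH2:6]=[CH:2]/[CH:7]=[CH:4]\[CH2:9]OC(C)C`. C9 is a methylene carbon that carries the ether oxygen, and that oxygen carries an isopropyl group. C9 also carries H9, the hydrogen that is going to move. Next to C9 stands C4, the start of a diene that runs through C7 and C2 and stops at a bare methylene end, C6. The C4-C7 double bond is drawn cis, with C9 and C2 on the same side of it. No other group sits on the chain.

The reaction as drawn is `CC(C)O[CH2:9]/[CH:4]=[CH:7]\[CH:2]=[CH2:6]>>CC(C)O/[CH:9]=[CH:4]/[CH:7]=[CH:2]\[CH3:6]`. H9 leaves C9 and lands on C6: H9-C9 breaks and H9-C6 forms. The double bonds shift along the chain in the same step. C9-C4 rises to a double bond, and C7-C2 rises to a double bond. C4-C7 drops to a single bond, and C2-C6 drops to a single bond.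

Both paths change exactly these bonds, and they part only over the shape of the new C9-C4 double bond. The EZ-alkenes path ends in `[CH3:6]/[CH:2]=[CH:7]\[CH:4]=[CH:9]\OC(C)C`, with the oxygen and C7 trans across C9-C4. The ZZ-alkenes path ends in `[CH3:6]/[CH:2]=[CH:7]\[CH:4]=[CH:9]/OC(C)C`, with the oxygen and C7 cis across that bond. In both products C4 and C6 are cis across C7-C2.

The forecaster reasoned that the paths would differ only in where the isopropoxy group points during the shift. It reasoned that on the way to the cis product the group would point inward toward a hydrogen on C6. That inward position should push against the hydrogen. The outward position on the way to the trans product should leave the group unhindered. The forecaster expected that the EZ-alkenes path would have the lower barrier and that the ZZ-alkenes path would lie some way above it.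

Energies are given in electronic energy at ωB97M-V/def2-TZVP//B3LYP-D3(BJ)/def2-SVP in the gas phase, unless something else is named, and a barrier is counted from the reactant at its lowest located minimum. Now the barriers. The blind forecast that the EZ-alkenes path would have the lower barrier holds: the barrier in electronic energy above the reactant at its lowest located minimum at ωB97M-V/def2-TZVP//B3LYP-D3(BJ)/def2-SVP in the gas phase on the ZZ-alkenes path, 38.9 kcal/mol, is higher than that on the EZ-alkenes path, 33.9 kcal/mol. The size of the gap comes next. The blind forecast of 2.5 kcal/mol for the gap by which the EZ-alkenes path would lie below the other, both barriers taken in electronic energy above the reactant at its lowest located minimum at ωB97M-V/def2-TZVP//B3LYP-D3(BJ)/def2-SVP in the gas phase, came out 2.5 kcal/mol too small. The EZ-alkenes path is favoured over the ZZ-alkenes path, of the paths computed, and the barrier in electronic energy above the reactant at its lowest located minimum at ωB97M-V/def2-TZVP//B3LYP-D3(BJ)/def2-SVP in the gas phase of the ZZ-alkenes path lies 5.0 kcal/mol above that of the EZ-alkenes path.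

Now to the transition states, where H9 is in transit from C9 to C6. For the progress of each bond, by bond order is meant the Wiberg bond order in the IAO basis, at B3LYP-D3(BJ)/def2-SVP. The transition state is central in both paths. At the EZ-alkenes transition state, H9-C9 and H9-C6 are about equally far along, and H9-C9 and H9-C6 are about equally far along at the ZZ-alkenes transition state. The two paths are about the same in the mean share of their change in bond order that the two forming and breaking bonds have made, the share of its change in bond order that H9-C6 has made, the share of its change in bond order that H9-C9 has made and the synchronicity, all at the transition state.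

Between the reactant and the two products, the reaction energy in electronic energy between the separate, relaxed molecules of the two sides at ωB97M-V/def2-TZVP//B3LYP-D3(BJ)/def2-SVP in the gas phase on the EZ-alkenes path, -7.3 kcal/mol, and that on the ZZ-alkenes path, -7.1 kcal/mol, are about the same. The barriers also come in a second version, where the barrier in electronic energy above the reactant at its lowest located minimum at B3LYP-D3(BJ)/def2-SVP in the gas phase on the ZZ-alkenes path, 34.7 kcal/mol, is higher than that on the EZ-alkenes path, 30.0 kcal/mol.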